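Bonds to make and break, from the drawing `C[C:6](=[O:7])/[CH:1]=[C:5](/c1ccc(F)cc1)[CH3:3]>>C/[C:6]([OH:7])=[CH:1]/[C:5](c1ccc(F)cc1)=[CH2:3]`: H3-O7 forms, H3-C3 breaks. As drawn, from left to right, this step is a [1,5] sigmatropic shift of hydrogen from a methyl group, cis to the carbonyl group, to the oxygen of an enone or enal, giving a dienol. Start with the reactant `C[C:6](=[O:7])/[CH:1]=[C:5](\[CH3:3])c1ccc(F)cc1`. The ketone carbon C6 carries a methyl group, is double-bonded to O7 and is single-bonded to C1. C1 bears one hydrogen and is double-bonded to C5. C5 carries a para-fluorophenyl ring and the methyl carbon C3, and C3 bears three hydrogens, H3 among them. The fluorine on the ring stands para to C5. The atoms C3, C5, C1, C6 and O7 form an open chain, with C3 at one end and O7 at the other. O7 is bonded to C6 alone, and it is the atom that takes up H3. In the product `[CH2:3]=[C:5](/[CH:1]=[C:6](/C)[OH:7])c1ccc(F)cc1`, O7 bears the former H3 as a hydroxyl group on C6, C3 is a methylene end on C5 with two hydrogens left, C3-C5 and C1-C6 are the new double bonds, and C5-C1 and C6-O7 are single bonds. The two barriers are taken from the reactant at its lowest located minimum; one level serves throughout, B3LYP-D3(BJ)/def2-SVP in the gas phase, for geometries and harmonic frequencies too; in this class one molecule passes through the saddle point. No vibration is ever at rest; what all of them keep at absolute zero is the zero-point energy, and its change enters the barrier. A correction of -2.7 kcal/mol leads from this step's barrier of 26.0 kcal/mol in electronic energy to 23.3 kcal/mol with zero-point energy. The median of the corrections over 225 counted steps of this class is -2.6 kcal/mol; between -2.8 kcal/mol and -2.5 kcal/mol lie four of five; the step told here lies inside that range. The electronic barrier of a further step, lowered by 2.6 kcal/mol, estimates the barrier with zero-point energy; the margin, 0.2 kcal/mol, was enough for at least four in five counted steps. For this step the median correction gives 23.4 kcal/mol, the computed barrier 23.3 kcal/mol: a gap of 0.1 kcal/mol, inside the margin.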